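In `Fc1cccc([C:2](=[O:9])[N-:1][N+:7]#[C:8]c2ccccc2)c1>>Fc1cccc(-[c:2]2[o:9][c:8](-c3ccccc3)[n:7][n:1]2)c1`, two aryl groups sit on the reacting atoms as drawn: a phenyl ring on C8, and on C2 a phenyl ring with fluorine meta to the ring carbon attached to C2. The fluorine is the one substituent on either ring. The reactant is an open-chain molecule, neutral overall, and four atoms link its two rings, running C2, N1, N7, C8. C2 is a carbonyl carbon, double-bonded to O9 and single-bonded to N1. N1 bears a formal negative charge, and its neighbour N7 bears a formal positive charge. N7 is triple-bonded to C8, the atom that carries the phenyl ring. O9 and C8 stand four bonds apart along the path through C2, N1 and N7. In the reaction, O9 attacks C8: one bond forms, C8-O9, and it closes a five-membered ring of O9, C2, N1, N7 and C8. In the same step, C2-O9 drops to a single bond, N1-C2 rises to a double bond, and C8-N7 drops from a triple to a double bond. In the product, O9 is a ring oxygen bonded to two carbons, and the formal charges on N1 and N7 are gone.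

36 reactions that we have computed ourselves make up a card (a summary in numbers, counted over reactions of one class) of this reaction's class: each is, as drawn, a ring closure of an N-acyl nitrile imine to a 1,3,4-oxadiazole; without exception they start from a nitrile imine with a carbon-bound group on the nitrile carbon and an acyl, methoxycarbonyl, dimethylcarbamoyl or (methylthio)carbonyl group on the end nitrogen. A barrier counts from the minimum at the reactant end of the path; all energies are electronic, at ωB97M-V/def2-TZVP//B3LYP-D3(BJ)/def2-SVP in the gas phase. The card's barriers: median 5.1 kcal/mol; eight in ten from 4.8 kcal/mol to 5.7 kcal/mol. On its own members, one left out at a time, the card's estimate errs by 0.4 kcal/mol on the mean and stays within two kcal/mol for 100% of them. Without this reaction in the count the card's median, its estimate, is 5.1 kcal/mol. The barrier that the calculation finds for this reaction is 5.3 kcal/mol. This barrier lies inside the span in which eight of ten of the card's barriers lie. At 0.2 kcal/mol too low, the estimate's miss is smaller than the card's mean error of 0.4 kcal/mol. At the saddle point, C8-O9 measures 2.28 Å to 2.31 Å in eight of ten of the card's reactions, 2.30 Å by the card's estimate and 2.30 Å in the calculation.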